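Which bonds have to be made and changed in `C[C:5](C)=[N+:8]=[N-:4].c1coc([C:6]#[N:1])n1>>C[C:5]1(C)[N:8]=[N:4][N:1]=[C:6]1c1ncco1`, and how high is the barrier of this step? The two bonds to be made are C5-C6 and N4-N1, and none has to be broken outright: C5-N8 drops to a single bond, and the triple bond C6-N1 becomes a double bond. As drawn, from left to right, this step is a 1,3-dipolar cycloaddition of a diazo compound to a cyano group. In `C[C:5](C)=[N+:8]=[N-:4]`, C5 carries two methyl groups and is doubly bonded to N8, which bears the formal positive charge; N8 is doubly bonded to the terminal N4, which bears the formal negative charge. In `[N:1]#[C:6]c1ncco1`, the cyano group, C6 triply bonded to N1, stands on the ring carbon between the oxygen and the nitrogen of an oxazole ring. At the saddle point the reacting atoms form a ring of five atoms. What is new in `C[C:5]1(C)[N:8]=[N:4][N:1]=[C:6]1c1ncco1` is a five-membered ring of C5, N8, N4, N1 and C6, with no formal charges; C5 is now a saturated ring carbon bearing its two methyl groups, and C6 bears the oxazole ring. Geometries from B3LYP-D3(BJ)/def2-SVP; on them electronic energies in the gas phase, barriers from the separated molecules. 6.4 kcal/mol at B3LYP-D3(BJ)/def2-SVP, 9.0 kcal/mol at B3LYP-D3(BJ)/def2-TZVP: this step's barrier moves by +2.6 kcal/mol between the two. In its class, 57 steps computed alike, the same change comes to +3.5 kcal/mol in the median and to between +2.4 kcal/mol and +7.0 kcal/mol in eight of ten: this step lies inside that span. For a next step computed alike, put the B3LYP-D3(BJ)/def2-TZVP barrier at the B3LYP-D3(BJ)/def2-SVP barrier plus the class's median, allowance 3.5 kcal/mol: eight of ten or more of the steps counted came within the allowance. With nothing added this step's barriers at B3LYP-D3(BJ)/def2-SVP and at B3LYP-D3(BJ)/def2-TZVP lie 2.6 kcal/mol apart; the median puts the sum at 9.9 kcal/mol, a distance of 0.9 kcal/mol: within the allowance. None of the 57 steps counted is this step.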